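What the forecaster could see was the drawn structures and the bonds that change; no barrier and no distance from the calculation lay before it. The reaction as drawn is `C(=C)CN([C:8](=[O:1])[O:6][C:5](C)([CH3:4])C)C(N1[C@@H](CC(=N1)c1occc1)c1ccco1)=S>>[OH:1][C:8](=[O:6])N(C(=S)N1N=C(C[C@H]1c1occc1)c1ccco1)CC=C.[CH2:4]=[C:5](C)C`. In kind, the step is a loss of isobutene from a tert-butyl carbamate.

In the reactant, C8 is the carbonyl carbon of a carbamate. It bears O1 as a double-bonded oxygen, O6 as a single-bonded one, and a nitrogen that also carries an allyl group and a thiocarbonyl carbon. That thiocarbonyl carbon is joined to a five-membered ring with two nitrogens and two furan substituents. O6 is bonded to C5, which carries three methyl groups; C4 is one of these, and H4 is one of its hydrogens. Between the two sides O1-H4 forms, while O6-C5 and C4-H4 break.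

From these structures one would expect a polar transition state. The forecaster reasoned that heterolysis of O6-C5 would come first. It expected a carbocation-like C5 paired with a carboxylate-like unit on C8. O6-C5 should then be greatly stretched at the transition state. Proton transfer to O1 should come next. The forecaster thought the developing cation would acidify C4-H4. It pictured H4 roughly between C4 and O1 and slightly nearer the carbon.

For the barrier, the forecaster argued that the thiocarbonyl group would draw the nitrogen lone pair away from the carbamate. That should make the carbamate a better leaving group and should make O1 somewhat less basic. The forecaster judged the leaving-group effect the stronger because heterolysis would come first. It expected a barrier a little below that of ordinary tert-butyl esters and carbamates. The forecaster reasoned that charge separation would find no stabilisation in the gas phase, and that this would raise the barrier.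

The neural network potential OrbMol v2 provided both energies and geometries. The potential approximates ωB97M-V in def2-TZVPD. Electronic energies were corrected by a small network taught on similar steps at the potential's target DFT level. Gas-phase free energy (low modes after Grimme, 298 K, 1 atm) is meant, counted from the starting minimum. The calculated step has an activation barrier of 35.3 kcal/mol. The blind forecast of 34.5 kcal/mol for the barrier was 0.8 kcal/mol too low. For the step as a whole, the computation shows an 8.7 kcal/mol reaction energy from one end of the path to the other, where the products lie together as one complex. The path started from one initial conformer.

Now the hydrogen H4. The reactant has it on C4, with C4-H4 measuring 1.09 Å in the path's first minimum. The saddle point shows a C4-H4 distance of 1.26 Å in the transition structure and O1-H4 measuring 1.39 Å in the transition structure. The forecast of 1.32 Å for O1-H4 ended up 0.07 Å too short. In the product the former H4 is bonded to O1, with O1-H4 measuring 0.98 Å at the path's end.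

The Wiberg bond orders are those of GFN2-xTB. For this hydrogen, the saddle point carries an O1-H4 bond order of 0.28 in the transition state and a C4-H4 bond order of 0.53. The heavy atoms change as well: C8-O1 becomes a single bond, C8-O6 rises to a double bond, and C5-C4 rises to a double bond in the alkene. The computed saddle point has a C8-O1 bond order of 1.37, a C8-O6 bond order of 1.46 and a C5-C4 bond order of 1.37.

There remains O6-C5, the bond that breaks at the tertiary carbon. The transition state has an O6-C5 bond order of 0.19. The reactant has O6-C5 measuring 1.47 Å in the path's first minimum, and the saddle point has O6-C5 measuring 2.19 Å at the saddle. The forecast of 2.25 Å for O6-C5 proved 0.06 Å too long. The thermal terms stem from the potential without the correction.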